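Look with me at this reaction, `C[C:9](O[CH:5]=[C:2](C)C)=[O:1]>>C[C@:9]12O[C@H:5]1[C:2](C)(C)[O:1]2`, and start with what you can read off the drawing. What sits at the reacting atoms? C9 is a carbonyl carbon that carries a methyl group and the ester oxygen, and O1 is its carbonyl oxygen. That ester oxygen also sits on C5, an alkene carbon with one hydrogen, and the other alkene carbon, C2, carries two methyl groups. A carbon-carbon bond forms, a carbon-oxygen bond forms, a carbon-carbon double bond becomes a single bond and a carbon-oxygen double bond becomes a single bond: this step and the other members of its class, steps that start from one molecule, taken from a public data set and computed anew, share this pattern of bonds. For the class it counts which bonds change and which of them share an atom, nothing else in the molecule; no member has more than 9 non-hydrogen atoms.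

Now, which atoms do the new bonds join? C9-C5 forms between the carbonyl carbon and the alkene carbon that holds the ester oxygen. C2-O1 forms between the carbonyl oxygen and the alkene carbon with the two methyl groups. What happens to the two double bonds? C2-C5 drops to a single bond, and C9-O1 drops to a single bond. And what do you get? The product is bicyclic: C9, C5 and the ester oxygen make a three-membered ring, and this ring shares C9-C5 with a second ring made of C9, C5, C2 and O1. C9 now bears two oxygens, and C2 now bears O1 beside its two methyl groups.

On geometries from B3LYP-D3(BJ)/def2-SVP throughout: electronic energies in the gas phase, with barriers from the minimum at the reactant end of the path. This step's barrier reads 77.8 kcal/mol at B3LYP/def2-SVP and 77.1 kcal/mol at B3LYP-D3(BJ)/def2-SVP, a move by -0.7 kcal/mol. For that change the class's median is -0.4 kcal/mol over 118 steps computed alike; eight of ten lie between -0.9 kcal/mol and +0.4 kcal/mol; this step lies inside that span. In the median the class hardly moves, by -0.4 kcal/mol: what matters is the allowance; for a next step of this class computed alike, add the class's median to its barrier at B3LYP/def2-SVP and allow 0.8 kcal/mol either way for the barrier at B3LYP-D3(BJ)/def2-SVP: it held in eight of ten or more of these steps. If nothing is added, this step's barrier at B3LYP/def2-SVP is 0.7 kcal/mol off the one at B3LYP-D3(BJ)/def2-SVP; once the median is added the distance is 0.3 kcal/mol (the sum: 77.4 kcal/mol): within the allowance. The 118 steps counted include this step.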